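The problem as it is set concerns a single step, `C[C@:8]1([OH:7])[CH2:5][C:3]1(O)O>>C[C:8](=[CH2:5])[C:3](O)(O)[OH:7]`, in which a cyclopropane bearing three hydroxyl groups gives an open-chain alkene. What barrier does the calculation give for it, and where between reactant and product does its transition state stand? As to the convention, energies are given in electronic energy at B3LYP-D3/TZVP in the gas phase, unless something else is named, and a barrier is counted from the reactant as the data set optimised it on its own. Bond orders and charges are ours, at B3LYP-D3(BJ)/def2-SVP on the geometries of the RGD1 data set; the energies are that set's own, at B3LYP-D3/TZVP; the set assigned the saddle point to this reaction with a trained classifier, and it reports no path followed from it at a DFT level. The data set lists this step in the opposite direction: the side told here as the reactant is the one that it lists as the product, and the barrier told here is counted from the data set's own energies of the saddle point and of that side.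

The solution begins with the drawn structures. In the reactant `C[C@:8]1([OH:7])[CH2:5][C:3]1(O)O` the three ring atoms are C8, C5 and C3. C8 carries a methyl group and the hydroxyl oxygen O7, C5 is a methylene group, and C3 carries two hydroxyl groups. In the product `[CH2:5]=[C:8](C)[C:3](O)(O)[OH:7]` there is no ring, and C3 carries three hydroxyl groups, one of them that of O7. Setting the two pictures side by side, C3-C5 breaks, C8-O7 breaks, C3-O7 forms, and C8-C5 rises to a double bond. The reacting atoms C3, C5, C8 and O7 make up a ring of four atoms at the saddle point. Three questions are then open: how far each bond has changed at the saddle point, what the separations are there, and how high the barrier is.

The forecaster reasoned that the two hydroxyl groups on C3 would stabilise positive character at that carbon as its bond to C5 stretches. It reasoned that C5 would become the negative end of the opening ring, and that C8 could then release its hydroxyl group. The forecaster pictured the migrating group as hydroxide-like, handed across the opening ring in an awkward geometry. It expected the ring bond to be largely cleaved at the saddle point, and it expected the new bond to oxygen to be only partly made. For the barrier, the forecaster argued that ring cleavage and oxygen transfer would both have to be advanced in one transition state, and that no solvent would be there to stabilise separated charge.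

For the bonds a definition is needed: the bond orders are of Wiberg's kind, in the IAO basis and the charges are IAO charges, at B3LYP-D3(BJ)/def2-SVP on the data set's geometries. On the ring bond and the bond to the departing oxygen, C3-C5 has made 79% of its change in bond order at the transition state, and C8-O7 has made 53% of its change in bond order. For the new bond, C3-O7 has made 11% of its change in bond order. The calculation further gives C8-C5 with a bond order of 1.35. As an overall figure, on average the three forming and breaking bonds stand at 48% of their change in bond order, and the transition state is central.

The charges speak to the polarity across the opening ring. The calculation gives C3 with a charge of 0.53 e at the transition state and C5 with a charge of -0.48 e. The migrating oxygen appears as O7 with a charge of -0.72 e, next to C8 with a charge of 0.13 e.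

The separations come next. The geometry of the saddle point has lengths of 2.34 Å for C3-C5 and 1.76 Å for C8-O7 and 2.35 Å for C3-O7. On the ring bond: the forecast of 2.25 Å for C3-C5 was 0.09 Å too short, which counts as a hit. On the new bond to oxygen: the forecast of 1.95 Å for C3-O7 was 0.40 Å too short.

There remains the energy. The calculation gives a barrier in electronic energy at B3LYP-D3/TZVP in the gas phase (above the reactant as the data set optimised it on its own) that comes to 46.6 kcal/mol. On that height: the blind forecast of 38.0 kcal/mol for the barrier in electronic energy at B3LYP-D3/TZVP in the gas phase (above the reactant as the data set optimised it on its own) was 8.6 kcal/mol too low. Between the two sides the calculation gives a -21.8 kcal/mol reaction energy in electronic energy at B3LYP-D3/TZVP in the gas phase (between the molecules of the two sides, each as the data set optimised it on its own). The way back accordingly meets a reverse barrier of 68.3 kcal/mol in electronic energy at B3LYP-D3/TZVP in the gas phase (above the product as the data set optimised it on its own).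

Answer: a barrier of 46.6 kcal/mol in electronic energy at B3LYP-D3/TZVP in the gas phase (above the reactant as the data set optimised it on its own); a central transition state.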